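`COC(=O)[c:5]1c(=O)o[cH:3][cH:9][cH:4]1.CCS[CH:7]=[CH2:2]`

Are C5-C7 and C3-C2 the bonds that have to be made, and does any bond have to break? Read it from the reaction as drawn: `COC(=O)[c:5]1c(=O)o[cH:3][cH:9][cH:4]1.CCS[CH:7]=[CH2:2]>>CCS[C@@H:7]1[C@@:5]2(C(=O)OC)C(=O)O[C@H:3]([CH:9]=[CH:4]2)[CH2:2]1`. The step drawn here, read from left to right, is a Diels-Alder reaction of a 2-pyrone with an alkene.

What are you looking at on the left? The pyrone `COC(=O)[c:5]1c(=O)o[cH:3][cH:9][cH:4]1` is a six-membered ring holding one oxygen atom, with a carbonyl group next to that oxygen. C5 stands beside the carbonyl carbon and bears the methyl ester group. C3 is bonded to the ring oxygen and carries one hydrogen. C4 and C9 lie between C5 and C3, each with one hydrogen. The alkene `CCS[CH:7]=[CH2:2]` has C7 and C2 as its two carbons: C7 bears one hydrogen and a sulfur atom with an ethyl group, and C2 is a methylene end.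

What stands on the right? One molecule, `CCS[C@@H:7]1[C@@:5]2(C(=O)OC)C(=O)O[C@H:3]([CH:9]=[CH:4]2)[CH2:2]1`. You can answer the opening question now: two bonds form, C5-C7 and C3-C2. No atom leaves, and no pair of bonded atoms comes apart. What changes among the bonds that were already there? C5-C4 drops to a single bond, C9-C3 drops to a single bond, C7-C2 drops to a single bond, and C4-C9 rises to a double bond. Which atoms link C5 and C3 in the product? Three bridges of two atoms each: C4 and C9, C7 and C2, and the carbonyl carbon with the ring oxygen. Where does the sulfur end up? On C7, directly bonded to C5, the carbon with the ester group.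

Each reaction energy is taken between the separate, relaxed molecules of the two sides; all energies are electronic energies in the gas phase; the geometries come from B3LYP-D3(BJ)/def2-SVP and stay the same at both levels. This step's reaction energy is -26.7 kcal/mol at B3LYP-D3(BJ)/def2-SVP and -18.8 kcal/mol at B3LYP-D3(BJ)/def2-TZVP: the reaction energy shifts by +7.9 kcal/mol. Over 317 counted steps of this class, the shift has its median at +7.0 kcal/mol; +6.2 kcal/mol to +8.4 kcal/mol holds eight of ten; this step is among those counted and lies inside that span. On a further step of the class, the class's rule gives that step's reaction energy at B3LYP-D3(BJ)/def2-TZVP as the one at B3LYP-D3(BJ)/def2-SVP plus 7.0 kcal/mol, usually to within 1.4 kcal/mol (how far that span reaches from its median); such a margin covers the move from one level to the other and says nothing of the error left at the second. Applied to this step, the rule turns -26.7 kcal/mol into -19.7 kcal/mol (plus 7.0 kcal/mol); at B3LYP-D3(BJ)/def2-TZVP the calculation gives -18.8 kcal/mol; the two values lie 0.9 kcal/mol apart, inside the margin.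

How often such an estimate holds was counted on some computed cases of the class; for further cases it may hold less often.

This step's reaction energy is better taken from ωB97M-V/def2-TZVP, which on the same geometries gives -31.4 kcal/mol.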